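The reaction as drawn is `O=c1[nH]cccc1-c1cc(c(OC)c(N(C(=O)c2ccc(cc2)NS(=O)(C)=O)C[CH:3]=[CH2:2])[c:6]1)C(C)(C)C>>COc1c2[c:6](c(cc1C(C)(C)C)-c1ccc[nH]c1=O)[C@H:3](CN2C(c1ccc(cc1)NS(C)(=O)=O)=O)[CH2:2]`. C6 is a ring carbon of the arene, with an open valence and no hydrogen. One neighbour of C6 bears a pyridone ring; the other bears the amide nitrogen. That nitrogen holds a benzoyl group, with a methanesulfonamide group at its para position, and an allyl group, whose inner alkene carbon is C3 and whose terminal methylene carbon is C2. A methoxy group sits on the arene beside the nitrogen-bearing carbon, and a tert-butyl group sits next to the methoxy group.

Read left to right, the step is a five-membered ring closure by an aryl radical on an allyl group.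

Which bonds change? C3-C6 forms, and C2-C3 becomes a single bond. In the product, C3 is a ring carbon and C2 is a methylene radical attached to it.

How close are C3 and C6 in the transition state, and how long is the alkene bond there? For the reactant, the computation yields a C2-C3 length of 1.32 Å in the path's first minimum. The saddle point has C3-C6 of length 2.28 Å at the transition state and C2-C3 measuring 1.35 Å at the transition state. The product has C3-C6 measuring 1.52 Å in the path's last minimum and C2-C3 measuring 1.48 Å at the path's product end.

How large is the barrier, and where does the step finish? A neural network potential named OrbMol v2 provided the structures and energies. For the energies, barriers start from the minimum at the start of the path, in gas-phase electronic energy. In the calculation, the closure has a barrier of 5.0 kcal/mol. The step comes out with a reaction energy that comes to -33.0 kcal/mol from start to end of the path. The barrier belongs to one initial conformer. The potential imitates ωB97M-V/def2-TZVPD.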